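In `FC(F)[CH2:5][OH:8].CC(=O)OC[CH:9]=[O:3]>>FC(F)[CH:5]=[O:8].CC(=O)OC[CH2:9][OH:3]`, H5-C9 and H8-O3 have to be made, and H5-C5 and O8-H8 have to be broken. As drawn, from left to right, this step is an uncatalysed transfer of two hydrogens from an alcohol to a carbonyl group.

On the left side, C5 bears H5, the hydroxyl oxygen O8 and the difluoromethyl group. On the same side, C9 is the aldehyde carbon, double-bonded to O3 and joined to the methylene carbon that carries the ester group. H5 passes from C5 to C9, and H8 passes from O8 to O3. C5-O8 rises to a double bond, and C9-O3 drops to a single bond. The products are `O=CC(F)F` and `CC(=O)OCCO`.

The saddle point of this step and the minima on both sides were optimised at B3LYP-D3(BJ)/def2-SVP, and two further levels are single points on those geometries. How high does the saddle point stand at each level? What energy separates the two sides of the step? How far do the levels differ on the barrier?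

The setting, unless another is named: electronic energy, B3LYP-D3(BJ)/def2-SVP, the gas phase, with a barrier measured from the separated molecules. On the geometry's own level, the calculation places the saddle point at a 21.6 kcal/mol barrier in electronic energy above the separated molecules at B3LYP-D3(BJ)/def2-SVP in the gas phase. The first single point on those geometries yields a 28.8 kcal/mol barrier in electronic energy above the separated molecules at M06-2X/6-31G(d)//B3LYP-D3(BJ)/def2-SVP in the gas phase. The second single point brings a 30.4 kcal/mol barrier in electronic energy above the separated molecules at ωB97X-D/def2-TZVP//B3LYP-D3(BJ)/def2-SVP in the gas phase.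

Now the two sides of the step. Its own optimisation level assigns the step a 4.5 kcal/mol reaction energy in electronic energy between the separate, relaxed molecules of the two sides at B3LYP-D3(BJ)/def2-SVP in the gas phase. The first single point assigns it a 5.0 kcal/mol reaction energy in electronic energy between the separate, relaxed molecules of the two sides at M06-2X/6-31G(d)//B3LYP-D3(BJ)/def2-SVP in the gas phase. The second single point assigns it a 4.9 kcal/mol reaction energy in electronic energy between the separate, relaxed molecules of the two sides at ωB97X-D/def2-TZVP//B3LYP-D3(BJ)/def2-SVP in the gas phase.

There remain the shifts of the barrier against the level of the geometry. In electronic energy in the gas phase, the change from B3LYP-D3(BJ)/def2-SVP to M06-2X/6-31G(d)//B3LYP-D3(BJ)/def2-SVP raises the barrier, counted from the separated molecules, by 7.2 kcal/mol. For the second single point, in electronic energy in the gas phase, the change from B3LYP-D3(BJ)/def2-SVP to ωB97X-D/def2-TZVP//B3LYP-D3(BJ)/def2-SVP raises the barrier, counted from the separated molecules, by 8.8 kcal/mol.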